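Notes to self on one saddle point, the step `COC(=O)[c:7]1c(=O)o[cH:5][cH:1][cH:6]1.F[CH:9]=[CH2:3]>>COC(=O)[C@@:7]12C(=O)O[C@@H:5]([CH:1]=[CH:6]1)[CH2:3][C@H:9]2F`.

Two bonds have to be made, C7-C9 and C5-C3, and nothing breaks outright in the drawing. Around them the drawn bonds shift: C9-C3 drops to a single bond, C7-C6 drops to a single bond, C1-C5 drops to a single bond, and C6-C1 rises to a double bond. The pyrone ring holds C7, C6, C1, C5, the ring oxygen and the lactone carbonyl carbon. C7 carries the ester group, and C5 is bonded to the ring oxygen. On the alkene, C9 carries the fluorine and C3 is the methylene end. In the product, C7 and C5 are bridgeheads, the lactone stays as a bridge between them, and the fluorine stands on C9, bonded to C7.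

The step drawn here, read from left to right, is a Diels-Alder reaction of a 2-pyrone with an alkene.

What I want pinned down: how high is the barrier, counted from where, and how much of that number hangs on the level? And where does the step end?

What follows is electronic energy at ωB97M-V/def2-TZVP on geometries from B3LYP-D3(BJ)/def2-SVP in the gas phase wherever nothing else is named, with each barrier counted from the separated molecules. Starting from the separated molecules, the calculation has a barrier of 19.2 kcal/mol in electronic energy above the separated molecules at ωB97M-V/def2-TZVP//B3LYP-D3(BJ)/def2-SVP in the gas phase. The two partners also form a complex, and that minimum at the reactant end of the path is a starting point of its own. Counted from that complex, the same saddle point stands at a barrier of 24.4 kcal/mol in electronic energy above the complex of the two partners at ωB97M-V/def2-TZVP//B3LYP-D3(BJ)/def2-SVP in the gas phase.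

How far apart do the two zeros lie on the level of the geometries? Counted from the complex of the two partners the barrier in electronic energy at B3LYP-D3(BJ)/def2-SVP in the gas phase is 7.7 kcal/mol higher than counted from the separated molecules. One caution: in a basis of this size each partner borrows the other's basis functions once the two are close, which lowers the complex and the transition state by a few kcal/mol against the separated molecules (basis-set superposition).

Now the same geometries under other levels: what does each give? Side by side, the barrier in electronic energy above the separated molecules in the gas phase, always with the saddle point and the minima on both sides as optimised at B3LYP-D3(BJ)/def2-SVP, comes to 14.6 kcal/mol at B3LYP-D3(BJ)/def2-SVP, 23.8 kcal/mol at B3LYP/6-31G(d), 14.9 kcal/mol at B3LYP-D3(BJ)/6-31G(d), 19.0 kcal/mol at M06-2X/def2-TZVP and 19.2 kcal/mol at ωB97M-V/def2-TZVP. Then the shifts, one at a time, each against the level of the geometries. Going down the list, from B3LYP-D3(BJ)/def2-SVP to B3LYP/6-31G(d)//B3LYP-D3(BJ)/def2-SVP the barrier, counted from the separated molecules, rises by 9.2 kcal/mol; both barriers are in electronic energy in the gas phase. Next, from B3LYP-D3(BJ)/def2-SVP to B3LYP-D3(BJ)/6-31G(d)//B3LYP-D3(BJ)/def2-SVP the barrier, counted from the separated molecules, moves by 0.3 kcal/mol, which counts as about the same; both barriers are in electronic energy in the gas phase. And then, from B3LYP-D3(BJ)/def2-SVP to M06-2X/def2-TZVP//B3LYP-D3(BJ)/def2-SVP the barrier, counted from the separated molecules, rises by 4.4 kcal/mol; both barriers are in electronic energy in the gas phase.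

Last question: where does the step lead? The step ends with a reaction energy of -27.3 kcal/mol in electronic energy between the minima at the two ends of the path at ωB97M-V/def2-TZVP//B3LYP-D3(BJ)/def2-SVP in the gas phase. The calculation also has a reaction energy of -19.7 kcal/mol in electronic energy between the minima at the two ends of the path at B3LYP-D3(BJ)/def2-SVP in the gas phase.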